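The bonds to be made and broken are read from the labels of the drawn step: `COC(=O)C[C:2]#[N+:6][S-:4].COC(=O)[C:9]#[C:8]C(F)(F)F>>COC(=O)C[c:2]1[n:6][s:4][c:9](C(=O)OC)[c:8]1C(F)(F)F`. As drawn, from left to right, this step is a 1,3-dipolar cycloaddition of a nitrile sulfide to an alkyne. Two molecules stand on the left. In the nitrile sulfide, a triple bond joins C2 to N6, the formal positive charge lies on N6, and the formal negative charge lies on S4. C2 carries a methylene group, which links it to a methyl ester group. In the alkyne, the triple bond joins C8 to C9; C8 bears a trifluoromethyl group and C9 bears a second methyl ester group. Two bonds form, each between one molecule and the other. The new bond C2-C8 joins the carbon end of the nitrile sulfide to the alkyne carbon with the trifluoromethyl group. The new bond S4-C9 joins the sulfur end to the alkyne carbon with the ester group. Neither C2 and N6 nor C8 and C9 share a triple bond on the right-hand side; both pairs are joined there by ring bonds. The right-hand side holds one molecule, an isothiazole, with a five-membered ring of three carbons, one nitrogen and one sulfur. This product carries no formal charges. Read round the ring, the atoms run C2, N6, S4, C9, C8. Each reaction energy is the difference between the separate, relaxed molecules of the two sides: what the product side has, less what the reactant side has; energies, geometries and harmonic frequencies alike come from B3LYP-D3(BJ)/def2-SVP, gas phase; the class is one in which two molecules become one. For this step the calculation gives a reaction energy of -91.8 kcal/mol in electronic energy and of -88.0 kcal/mol with zero-point energy: its correction is +3.8 kcal/mol. Every vibration keeps some energy even at absolute zero, its zero-point energy; where two molecules join, part of their translation and rotation turns into new vibrations, which add to the product side's zero-point energy. Across all classes, over 22,029 computed steps in which two molecules become one (none larger than 28 non-hydrogen atoms), the corrections have their median at +4.5 kcal/mol; +3.4 kcal/mol to +5.6 kcal/mol holds four in five; where no class is known, add 4.5 kcal/mol to the electronic reaction energy and keep a margin of 1.1 kcal/mol. That margin comes from the classes counted, most of them cycloadditions, and holds less often outside them. +4.1 kcal/mol is the median correction of 396 counted steps of this one class; four in five of them lie from +3.6 kcal/mol to +4.8 kcal/mol; the step told here stands inside that range. The class's rule gives a further step's reaction energy with zero-point energy as its electronic reaction energy plus 4.1 kcal/mol, give or take 0.7 kcal/mol, as far as that range reaches from the median; the two margins come from how far the corrections scatter; the error of the level itself is in neither. On this step, by the count of molecules alone, -91.8 kcal/mol plus 4.5 kcal/mol gives -87.3 kcal/mol, 0.7 kcal/mol from the computed -88.0 kcal/mol: inside the count's margin of 1.1 kcal/mol. With the class's median instead, -91.8 kcal/mol plus 4.1 kcal/mol makes -87.7 kcal/mol, 0.3 kcal/mol away from the computed -88.0 kcal/mol, inside the class's margin of 0.7 kcal/mol; here the class's rule comes nearer.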